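What has to change in this step, `FC(F)(F)[C@@H:4]([CH:7]=[CH2:3])[O:9][C:8](C(Cl)(Cl)Cl)=[NH:2]>>FC(F)(F)/[CH:4]=[CH:7]\[CH2:3][NH:2][C:8](C(Cl)(Cl)Cl)=[O:9]`, and how far does its barrier shift between two kinds of calculation?

N2-C3 has to be made and O9-C4 has to be broken. As drawn, from left to right, this step is a [3,3]-sigmatropic rearrangement of an allylic imidate to an amide (the Overman type).

Take the reactant, `[CH2:3]=[CH:7][C@@H:4]([O:9][C:8](=[NH:2])C(Cl)(Cl)Cl)C(F)(F)F`, from one end to the other. C3 is a terminal methylene carbon, joined by a double bond to C7, which bears one hydrogen. C7 is attached to C4, a stereocentre as drawn, and C4 carries one hydrogen, a trifluoromethyl group and O9. O9 links C4 to C8, the imidate carbon. C8 bears a trichloromethyl group and is joined by a double bond to N2, and N2 bears one hydrogen. Read along the chain, the six reacting atoms run N2, C8, O9, C4, C7, C3, and the two ends of that chain, N2 and C3, are the atoms that become bonded.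

On one side of the chain, C8-O9 rises to a double bond and N2-C8 drops to a single bond. On the other side, C4-C7 rises to a double bond and C7-C3 drops to a single bond. No hydrogen moves between atoms, and the trifluoromethyl and trichloromethyl groups stay on C4 and C8.

In the product, `[O:9]=[C:8]([NH:2][CH2:3]/[CH:7]=[CH:4]\C(F)(F)F)C(Cl)(Cl)Cl`, C8 is a carbonyl carbon doubly bonded to O9, and N2 now bears C3 as well as its hydrogen and C8. Across the new double bond C4-C7, the trifluoromethyl group on C4 and the C3 methylene on C7 stand cis as drawn, and C4 is a stereocentre no longer. At the saddle point the six reacting atoms form a ring, and that ring is a chair.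

Geometries from B3LYP-D3(BJ)/def2-SVP; on them electronic energies in the gas phase, barriers from the reactant at its lowest located minimum. 36.0 kcal/mol at B3LYP-D3(BJ)/def2-SVP, 41.7 kcal/mol at ωB97M-V/def2-TZVP: this step's barrier moves by +5.7 kcal/mol between the two. Eight of ten of the 85 steps of its class computed alike show a move between +4.3 kcal/mol and +6.4 kcal/mol, with a median of +5.4 kcal/mol: this step lies inside that span. Add the class's median to a barrier at B3LYP-D3(BJ)/def2-SVP: in eight of ten or more of these steps the sum lay within 1.1 kcal/mol of the barrier at ωB97M-V/def2-TZVP; on a next step of the class allow for as much. This step's own sum, 41.4 kcal/mol, misses its barrier at ωB97M-V/def2-TZVP by 0.3 kcal/mol: within the allowance; with nothing added the two barriers lie 5.7 kcal/mol apart; this step is itself among the 85 steps counted.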